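Student: Which bonds change in this step, and how high is its barrier?

Tutor: The ring of atoms in which the bonds change belongs to this reaction, `CC([C:1](C)=[O:3])[CH2:7]N>>CC1[C:1](C)([OH:3])[CH:7]1N`: at the saddle point C1, O3, H7 and C7 make up a ring of four atoms. The steps of one class all share one pattern of changing bonds between the same elements; in this step a carbon-carbon bond forms, a hydrogen-oxygen bond forms, a carbon-hydrogen bond breaks and a carbon-oxygen double bond becomes a single bond; the members are steps that start from one molecule, taken from two public data sets and computed anew. The class takes in which changing bonds share an atom and leaves out all else in a structure; in size the members go up to 10 non-hydrogen atoms.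

The reactant, `C[C:1](=[O:3])C(C)[CH2:7]N`, is an open chain that holds a ketone and a primary amine. C1 is the carbonyl carbon of the ketone: it bears a methyl group and a double bond to O3, and O3 carries no hydrogen. C1 is also joined to a carbon that bears a methyl group and one hydrogen. That same carbon holds C7, a methylene carbon with an amino group and two hydrogens, and H7 is one of those two. C1 and C7 stand one carbon apart, with no bond between them in the reactant. In the step, C7-C1 forms, C7-H7 breaks and O3-H7 forms. C1-O3 drops to a single bond. The product, `CC1[CH:7](N)[C:1]1(C)[OH:3]`, has a new ring of three carbon atoms, made up of C1, C7 and the carbon that joined them. C1 now bears a methyl group and a hydroxyl group, and C7 bears an amino group and one hydrogen.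

B3LYP-D3(BJ)/def2-SVP for energies, geometries and harmonic frequencies alike, an ideal gas at 298.15 K and 1 atm; in this class one molecule passes through the saddle point, and barriers count from the minimum at the reactant end of the path. To the electronic barrier are added the changes in zero-point energy and thermal enthalpy and the entropy term, which is minus the temperature times the change in entropy. This step has an electronic barrier of 88.5 kcal/mol; in free energy it stands at 85.2 kcal/mol: a correction of -3.3 kcal/mol. Among 96 steps of this class the correction runs from -3.3 kcal/mol to -1.1 kcal/mol in four cases of five, with -2.3 kcal/mol as its median; the step told here lies at the lower end of that range. For a further step of the class: its electronic barrier less 2.3 kcal/mol, margin 1.2 kcal/mol: enough in at least four of five counted steps. For this step the median correction gives 86.2 kcal/mol, the computed barrier 85.2 kcal/mol: a gap of 1.0 kcal/mol, inside the margin.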